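Note to self: the forecaster could see the structures, the bonds that change, the level and the medium, and it could see no number from the calculation.

The step as drawn: `c1(C(N([C@@H]2CN(CC2)C(N2C[C@H](CC2)[N:8](CCCc2ccccc2)CCC[CH2:6][Br:4])=O)C)=O)ccc(cc1)-c1cncnc1>>C1[C@H](N(C)C(=O)c2ccc(cc2)-c2cncnc2)CN(C(=O)N2CC[C@H]([N+:8]3(CCC[CH2:6]3)CCCc3ccccc3)C2)C1.[Br-:4]`. The drawing shows a ring closure in which an amine displaces bromide from its own chain.

Reading the drawing: in the reactant N8 bears three carbon groups, and one of them is a four-carbon chain whose terminal carbon C6 holds Br4. N8-C6 forms and C6-Br4 breaks. The reactant is neutral. The products are a cation with a positive nitrogen in a new five-membered ring, plus bromide.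

The forecaster reasoned that charge separation would be the main source of the barrier. It argued that a neutral molecule going to a separating ion pair in the gas phase would have nothing to ease that growing charge. It also expected several features to help compared with a simple bimolecular case: a fairly basic nitrogen, an open primary carbon, and a five-membered closure that should cost little. The forecaster thought the distant carbonyls and aromatic rings might give the departing bromide some help, but it expected only a small benefit. The forecaster concluded with one figure for the barrier.

The forecaster reasoned that the charge separation should also push the transition state late, since bromide would have to leave far enough to carry real negative charge. It expected C6-Br4 to be stretched well beyond its normal length there. It expected N8-C6 to be not far above a normal ammonium bond, with the nitrogen well bonded.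

Now the calculation. The structures and energies come from OrbMol v2, which is a neural network potential. Energies are gas-phase free energy (Grimme's treatment of low modes, at 298 K and 1 atm), counted from the reactant-side minimum.

How high is the climb? The calculation shows a barrier of 24.3 kcal/mol. The blind guess of 22.5 kcal/mol for the barrier was 1.8 kcal/mol too low. Next comes a reaction energy that comes to -2.6 kcal/mol from start to end of the path, where the products remain together as an ion pair. The path started from one initial conformer.

On to the geometry. The bond orders are Wiberg's, by GFN2-xTB.

Take the breaking bond. The optimised structures give C6-Br4 measuring 1.96 Å at the reactant end of the path and a C6-Br4 distance of 2.50 Å at the saddle. The guess of 2.55 Å for C6-Br4 ended up 0.05 Å too long. Its bonding strength appears as a C6-Br4 bond order of 0.55.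

For the forming bond, the reference is an N8-C6 distance of 1.52 Å at the path's product end. The computed saddle geometry has an N8-C6 bond order of 0.32 in the transition state and an N8-C6 distance of 2.06 Å at the saddle. The forecast of 2.08 Å for N8-C6 proved 0.02 Å too long. Though both guessed lengths were close, the saddle lies earlier, and N8-C6 is less fully formed, than the forecaster's words suggested. The potential imitates ωB97M-V/def2-TZVPD.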